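On seeing the structures, the forecaster pictured two hydrogens handed over within one molecule, through a ring of six reacting atoms. The drawn structures give the frame. The reactant `N[CH:6](C[CH:4]=[CH2:2])[NH2:5]` carries two amino groups and the hydrogen H6 on C6, and a methylene group links C6 to the alkene carbon C4, which is doubly bonded to the terminal carbon C2. In the product `[H]/[N:5]=[C:6](/N)C[CH2:4][CH3:2]`, the former H6 sits on C4 and the former H5 sits on C2. Between the two pictures C6-H6 breaks and N5-H5 breaks, while C4-H6 forms and C2-H5 forms. C4-C2 drops to a single bond, and C6-N5 rises to a double bond.

The forecaster reasoned that the two amino groups on C6 should weaken the bond to H6 and make that hydrogen hydridic. It thought that the bond from N5 to H5 would be the stiffer one, and that H5 would go over to the terminal carbon like a proton. The forecaster therefore expected C6-H6 to be stretched more than N5-H5 at the saddle point. On the barrier, the forecaster argued that this match of polarities should help the transfer. It also reasoned that a flexible chain would have to close a ring and that six atoms would have to change their bonding at once. The forecaster judged that both hydrogens should be in flight for the double bonds to reorganise, and it concluded that the transition state would be central.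

The geometry comes next. The calculation gives 1.21 Å for C6-H6 and 1.78 Å for N5-H5 and 1.77 Å for C4-H6 and 1.18 Å for C2-H5 at the transition state. For what these distances mean in bonding terms, bond orders are Wiberg bond orders in the IAO basis and charges are IAO charges, at B3LYP-D3(BJ)/def2-SVP on the data set's geometries. At the breaking bonds, the bond order of N5-H5 at the transition state, 0.21, is smaller than that of C6-H6, 0.69. At the forming bonds, the bond order of C4-H6 at the transition state, 0.22, is smaller than that of C2-H5, 0.73. The two bonds between heavy atoms show a C4-C2 bond order of 1.24 at the transition state and a C6-N5 bond order of 1.28. As shares of the change between reactant and product, C6-H6 stands at 25% of its change in bond order, and N5-H5 stands at 78% of its change in bond order. On the acceptor side of the ring, C4-H6 stands at 23% of its change in bond order, and C2-H5 stands at 76% of its change in bond order. Comparing the two hydrogens: N5-H5 is further along than C6-H6 at the transition state, and at the transition state, C4-H6 is less advanced than C2-H5. Over the whole set, the four forming and breaking bonds have made 50% of their change in bond order on average at the transition state. The charges on the transferred hydrogens come out as a charge of 0.10 e on H6 and a charge of 0.16 e on H5. The two atoms between which H5 sits carry a charge of -0.57 e on N5 and a charge of -0.40 e on C2.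

The remaining question is how high the saddle point stands. As a convention, energies are given in electronic energy at B3LYP-D3/TZVP in the gas phase, unless something else is named, and a barrier is counted from the reactant as the data set optimised it on its own. The energies are the RGD1 data set's own, at B3LYP-D3/TZVP; the set assigned the saddle point to this reaction with a trained classifier and reports no path followed from it at a DFT level; bond orders and charges are ours, at B3LYP-D3(BJ)/def2-SVP on the data set's geometries. The data set lists this step in the opposite direction: the side told here as the reactant is the one that it lists as the product, and the barrier told here is counted from the data set's own energies of the saddle point and of that side. The calculation gives a 79.4 kcal/mol barrier in electronic energy at B3LYP-D3/TZVP in the gas phase (above the reactant as the data set optimised it on its own). Between the two sides it gives a reaction energy of -19.9 kcal/mol in electronic energy at B3LYP-D3/TZVP in the gas phase (between the molecules of the two sides, each as the data set optimised it on its own). The back reaction has a reverse barrier of 99.3 kcal/mol in electronic energy at B3LYP-D3/TZVP in the gas phase (above the product as the data set optimised it on its own).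

The verdicts are taken item by item. On the carbon-hydrogen bond at the aminal carbon: the blind forecast of 1.38 Å for C6-H6 at the transition state is 0.17 Å longer than the calculated value. On the nitrogen-hydrogen bond: the forecast of 1.28 Å for N5-H5 is 0.50 Å shorter than the calculated value. On the character of the saddle point: the blind forecast that the transition state would be central holds: this is a central transition state. On the height: the blind forecast of 36.0 kcal/mol for the barrier in electronic energy at B3LYP-D3/TZVP in the gas phase (above the reactant as the data set optimised it on its own) lies 43.4 kcal/mol under the calculated value.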